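`C[O:8][C@@:4](C)(N)[CH2:3][NH2:1]`

On C4 sit a methoxy group through O8, a methyl group and an amino group; on the neighbouring methylene carbon C3 sits the primary amino group of N1, and the whole change is drawn as `C[O:8][C@@:4](C)(N)[CH2:3][NH2:1]>>C[O:8][CH2:3][C:4](C)(N)[NH2:1]`. The bonds that change in this step: a carbon-nitrogen bond forms, a carbon-oxygen bond forms, a carbon-nitrogen bond breaks and a carbon-oxygen bond breaks; the members of its class, steps that start from one molecule, drawn from two public data sets and recomputed here, share this pattern. For the class it counts which bonds change and which of them share an atom, nothing else in the molecule; no member has more than 10 non-hydrogen atoms. The reactant `C[O:8][C@@:4](C)(N)[CH2:3][NH2:1]` is a small open-chain diamine and ether of seven non-hydrogen atoms, built on the two-carbon backbone C3 and C4. C4 is a stereocentre with four different substituents, and it carries oxygen and nitrogen on one carbon. The two heteroatoms that take part, O8 and N1, stand on adjacent carbons and trade places. C4-O8 breaks and C3-N1 breaks; C4-N1 forms and C3-O8 forms. At the saddle point N1, C3, C4 and O8 make up a ring of four atoms. One molecule goes in and one isomer comes out, the product `C[O:8][CH2:3][C:4](C)(N)[NH2:1]`. What is new in it is a carbon C4 bearing two amino groups, which ends its standing as a stereocentre, and a methylene carbon C3 bearing the methoxy oxygen O8. Electronic energies in the gas phase, barriers from the minimum at the reactant end of the path; both levels on geometries from B3LYP-D3(BJ)/def2-SVP. This step's barrier reads 77.6 kcal/mol at B3LYP/def2-SVP and 78.0 kcal/mol at B3LYP-D3(BJ)/def2-SVP, a move by +0.4 kcal/mol. In its class, 107 steps computed alike, the same change comes to -0.2 kcal/mol in the median and to between -0.8 kcal/mol and +0.3 kcal/mol in eight of ten: this step lies over the upper end of that span. A small median move, -0.2 kcal/mol: the allowance is what to mind; for a next step of this class computed alike, add the class's median to its barrier at B3LYP/def2-SVP and allow 0.6 kcal/mol either way for the barrier at B3LYP-D3(BJ)/def2-SVP: eight of ten or more of the counted steps lay inside. This step's own barriers, 77.6 kcal/mol at B3LYP/def2-SVP and 78.0 kcal/mol at B3LYP-D3(BJ)/def2-SVP, differ by 0.4 kcal/mol; the sum with the median, 77.4 kcal/mol, is 0.6 kcal/mol off, within the allowance; on this step the median added makes the miss larger, not smaller; that allowance is the span's longer side from the median: a step can lie beyond the end nearer the median and within the allowance. This step belongs to the 107 steps counted.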